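Which of the two new bonds in this step changes ahead of the other along the path? The step as drawn is `Clc1ccccc1[C:3]#[N+:4][O-:5].C[C:6]#[CH:2]>>C[c:6]1[o:5][n:4][c:3](-c2ccccc2Cl)[cH:2]1`. As drawn, from left to right, this step is a 1,3-dipolar cycloaddition of a nitrile oxide to an alkyne. Partner A is `[O-:5][N+:4]#[C:3]c1ccccc1Cl`, which bears C3, N4 and O5, and partner B is `[CH:2]#[C:6]C`, which bears C2 and C6.

Start with the structures. C3 carries the benzene ring, whose chlorine stands on the ring carbon next to the point of attachment. C6 carries the methyl group, and C2 carries a hydrogen. Two bonds form, C3-C2 and O5-C6. The product holds a five-membered ring made up of C3, N4, O5, C6 and C2. Three things remain open: how far apart the joining atoms stand at the saddle point, how far each bond has come there, and what the climb costs.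

How far apart are they? The optimised structure has lengths of 2.19 Å for C3-C2 and 2.39 Å for O5-C6 at the transition state. For scale, the product end of the path has C3-C2 measuring 1.43 Å at the product end of the path and O5-C6 measuring 1.35 Å.

How far has each bond come? The bond orders are of Wiberg's kind, in the IAO basis and the charges are IAO charges, at B3LYP-D3(BJ)/def2-SVP. The saddle point shows C3-C2 with a bond order of 0.28 at the transition state and O5-C6 with a bond order of 0.18. As for progress along the bond-order scale, on average the two forming bonds stand at 19% of their change in bond order. And the bonds already present in the two partners? The same structure shows N4-O5 with a bond order of 1.43, C3-N4 with a bond order of 2.07 and C2-C6 with a bond order of 2.60. Along the path C3-C2 changes before O5-C6. The path has a single stage, and the saddle point is early.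

Does either partner give electrons to the other by this point? Partner B has given up 0.03 e of charge at the transition state, and partner A has taken up 0.03 e of charge at the transition state.

Now the energies. Energies are given in free energy (harmonic, 1 atm) at ωB97M-V/def2-TZVP//B3LYP-D3(BJ)/def2-SVP in the gas phase and a barrier is counted from the separated molecules, unless something else is named. What does it cost, then, to bend each partner into shape? The electronic distortion energy of partner A at B3LYP-D3(BJ)/def2-SVP in the gas phase, 17.5 kcal/mol, is larger than that of partner B, 5.7 kcal/mol. Against this stands an electronic interaction energy of -12.2 kcal/mol between the two distorted partners at the transition state at B3LYP-D3(BJ)/def2-SVP in the gas phase.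

How high is the climb? The calculation gives a barrier that comes to 26.8 kcal/mol above the separated molecules, in free energy (harmonic, 1 atm) at ωB97M-V/def2-TZVP//B3LYP-D3(BJ)/def2-SVP in the gas phase. And where does the step end? The path closes with a reaction energy that comes to -67.1 kcal/mol between the separate, relaxed molecules of the two sides, in free energy (harmonic, 1 atm) at ωB97M-V/def2-TZVP//B3LYP-D3(BJ)/def2-SVP in the gas phase.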